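In the step `[H]/N=[CH:1]\[O:5]C[C:6](C)=[CH2:7]>>[H]/N=[CH:1]\[CH2:7][C:6]1(C)C[O:5]1`, the carbon C1 carries one hydrogen and a doubly bonded nitrogen with a hydrogen of its own, O5 joins C1 to a methylene group, and that methylene group stands on C6, which bears a methyl group and the doubly bonded terminal methylene carbon C7. This step is classed by the bonds that change in it: a carbon-carbon bond forms, a carbon-oxygen bond forms, a carbon-oxygen bond breaks and a carbon-carbon double bond becomes a single bond; the other members are steps that start from one molecule, taken from a public data set and computed anew, that share this pattern. In the steps of one class the same bonds change and the same ones share an atom; the members have at most 10 non-hydrogen atoms. The reactant is an imidate whose oxygen carries a branched allylic chain. C1-O5 breaks and C1-C7 forms, which takes C1 from the oxygen to the terminal carbon of the alkene. C6-O5 forms, which places O5 on the internal alkene carbon C6, and C6-C7 drops to a single bond. At the saddle point the reacting atoms C1, C7, C6 and O5 form a ring of four atoms. New in the product is an oxirane, a three-membered ring of O5, C6 and the methylene group that linked them in the reactant. C7 is now a methylene group between C1 and the ring carbon C6, and C1 bears C7 in place of O5. The geometries come from B3LYP-D3(BJ)/def2-SVP; the barriers, electronic energies in the gas phase, count from the minimum at the reactant end of the path. This step's barrier reads 81.4 kcal/mol at M06-2X/def2-TZVP and 78.5 kcal/mol at ωB97M-V/def2-TZVP, a move by -2.9 kcal/mol. The class's own record, 125 steps computed alike: a median move of -2.7 kcal/mol, eight of ten from -3.8 kcal/mol to -1.8 kcal/mol: this step lies inside that span. What carries over to a next step computed alike is the barrier at M06-2X/def2-TZVP plus the class's median, with an allowance of 1.1 kcal/mol, as an estimate of the barrier at ωB97M-V/def2-TZVP: in the class itself that held for eight of ten or more of the steps. If nothing is added, this step's barrier at M06-2X/def2-TZVP is 2.9 kcal/mol off the one at ωB97M-V/def2-TZVP; with the median added the sum reads 78.7 kcal/mol and misses by 0.2 kcal/mol: within the allowance. This step belongs to the 125 steps counted.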